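What changes in this step, atom by atom, and what barrier belongs to it?

The ring of atoms in which the bonds change belongs to this reaction: `C[C:6](=O)[CH2:5]/[C:1](C)=[CH:4]/N>>C[C:6](=O)[C:1]1(C)[CH:4](N)[CH2:5]1`. A class here gathers steps in which the same bonds change; in this step two carbon-carbon bonds form, a carbon-carbon bond breaks and a carbon-carbon double bond becomes a single bond; its fellow members are steps that start from one molecule, from a public data set, recomputed here. The class takes in which changing bonds share an atom and leaves out all else in a structure; in size the members go up to 10 non-hydrogen atoms.

At the saddle point that ring has four atoms: C1, C4, C5 and C6. Now the molecules as drawn. The reactant is an open chain with eight non-hydrogen atoms. C6 is a ketone carbon, bearing a methyl group and the carbonyl oxygen. It is bonded to the methylene carbon C5, and C5 is bonded in turn to C1. C1 bears a methyl group and is joined by a carbon-carbon double bond to C4, and C4 bears an amino group and one hydrogen. Four bonds are in play. C5-C6 breaks, which parts the ketone carbon from the methylene carbon. C5-C4 forms, a new bond between the methylene carbon and the carbon with the amino group. C6-C1 forms, a new bond between the ketone carbon and the carbon with the methyl group. C1-C4 drops to a single bond. The product, an isomer of the reactant, has a new three-membered carbon ring of C1, C4 and C5, in which C1 bears the methyl and acetyl groups, C4 the amino group and one hydrogen, and C5 two hydrogens.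

The two barriers told here count from the minimum at the reactant end of the path; in this class one molecule passes through the saddle point; all at B3LYP-D3(BJ)/def2-SVP in the gas phase, the geometries and harmonic frequencies too. The zero-point energy is the vibrational energy left at absolute zero; the saddle point's share less the starting point's is added to the electronic barrier. This step's barrier: 72.2 kcal/mol in electronic energy, 70.2 kcal/mol with zero-point energy; the correction is -2.0 kcal/mol. Over 257 counted steps of the class: a median correction of -2.0 kcal/mol, -3.1 kcal/mol to -1.3 kcal/mol for four in five; this step's correction lies inside that range. On a further step of the class take 2.0 kcal/mol off the electronic barrier and keep a margin of 1.1 kcal/mol: that held in at least four of five counted steps. Here: 72.2 kcal/mol less 2.0 kcal/mol leaves 70.2 kcal/mol, against 70.2 kcal/mol computed: 0.0 kcal/mol apart, inside the margin.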